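`C/[N:7]=[N+:2](\C)[N-:3]C.N#CC[CH:4]=[CH2:9]`

Each of the three nitrogens of the dipole carries a methyl group, and a cyanomethyl group sits on C4 of the alkene in `C/[N:7]=[N+:2](\C)[N-:3]C.N#CC[CH:4]=[CH2:9]>>C[N:7]1[N:2](C)[N:3](C)[C@H:4](CC#N)[CH2:9]1`. As drawn, from left to right, this step is a 1,3-dipolar cycloaddition of an azimine to an alkene. The azimine `C/[N:7]=[N+:2](\C)[N-:3]C` is an open chain of three nitrogens, N7, N2 and N3. N7 is joined to N2 by a double bond, N2 carries the formal positive charge, and N3 carries the formal negative charge. The alkene `[CH2:9]=[CH:4]CC#N` has its double bond at the end of the chain: C9 is a methylene end with two hydrogens, and C4 carries one hydrogen besides the cyanomethyl group, whose methylene carbon ties the cyano group to C4. Two bonds form: N7-C9 joins one end nitrogen to the methylene end, and N3-C4 joins the other end nitrogen to the substituted carbon. N7-N2 drops to a single bond, and C9-C4 drops to a single bond. The new ring of `C[N:7]1[CH2:9][C@@H:4](CC#N)[N:3](C)[N:2]1C` has five atoms, three nitrogens in a row and two carbons, and it carries no formal charges; C4 now bears N3 and is drawn as a stereocentre, and C9 now bears N7. In this class two molecules meet at the saddle point; level, geometries and harmonic frequencies: B3LYP-D3(BJ)/def2-SVP, gas phase; both barriers count from the separated molecules. This step's numbers are for its exo transition state. Vibrations keep half a quantum each even at absolute zero: the zero-point energy; its change on the way to the saddle point goes into the barrier. This step's barrier goes from 16.6 kcal/mol in electronic energy to 17.8 kcal/mol with zero-point energy: by +1.2 kcal/mol. In the 198 steps counted for this class the median correction is +1.6 kcal/mol, four in five from +1.2 kcal/mol to +2.0 kcal/mol; this step's correction lies at the lower end of that range. With only the electronic barrier of a further step in hand: add 1.6 kcal/mol, keep 0.4 kcal/mol as margin; at least four of five counted steps lay inside. Tried on this step: 16.6 kcal/mol and 1.6 kcal/mol add up to 18.2 kcal/mol; the calculation gives 17.8 kcal/mol: 0.4 kcal/mol off, inside the margin.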